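What could a forecaster see here? The two structures, the bonds that change, the level and the medium. Every number lay out of sight: no barrier, no length, no bond order.

As drawn, from left to right, this step is a transfer of two hydrogens from an amine borane to a carbonyl group.

Partner A is `[BH3-:3][NH3+:6]`, which bears B3, H6, N6 and H3, and partner B is `C[C:2](=[O:8])c1c(F)c(F)c(F)c(F)c1F`, which bears C2 and O8.

Partner A holds boron and nitrogen in the single bond B3-N6, with H3 on B3 and H6 on N6. Partner B carries a methyl group and a pentafluorophenyl ring on C2, and C2 is doubly bonded to O8. H3 has to pass from B3 to C2, and H6 has to pass from N6 to O8. So H3-C2 and H6-O8 are new bonds, B3-H3 and H6-N6 break, and C2-O8 drops to a single bond. The drawings stop there. They leave open how high the climb is and what the transition state looks like.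

The forecaster reasoned that the pentafluorophenyl group on C2 would pull electrons from the carbonyl. The forecaster thought that C2 would then accept H3 as a hydride more readily. The barrier of a cyclic transfer of this kind should therefore drop relative to an unactivated alkyl ketone. At the transition state, B3-H3 should be noticeably stretched but unbroken. H3-C2 should still be long. The transition state should stand midway between reactant and product.

What has to be known is where H3 stands at the transition state. On the boron side, the calculation starts from a B3-H3 distance of 1.23 Å at the reactant end of the path and arrives at a B3-H3 distance of 1.38 Å at the transition state. The forecast of 1.40 Å for B3-H3 came out 0.02 Å too long, which counts as a hit.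

How close has the same hydrogen come to carbon? On the carbon side, the two values to compare are an H3-C2 distance of 1.10 Å at the product end of the path and an H3-C2 distance of 1.39 Å at the transition state. The forecast of 1.50 Å for H3-C2 came out 0.11 Å too long.

The same question has to be put to the other hydrogen. H6 starts on nitrogen with an H6-N6 distance of 1.03 Å at the reactant end of the path and reaches an H6-N6 distance of 1.16 Å at the transition state. Toward oxygen the calculation has an H6-O8 distance of 1.34 Å and then an H6-O8 distance of 0.97 Å at the product end of the path.

Distances alone give no measure of how far each bond has come, so a measure has to be named. Here, bond orders are Wiberg bond orders in the IAO basis and charges are IAO charges, at B3LYP-D3(BJ)/def2-SVP. Take the hydrogen bound for carbon: B3-H3 has covered 49% of the way to its product bond order at the transition state, and H3-C2 has covered 46% of the way to its product bond order. At the transition state, B3-H3 and H3-C2 are about equally far along. For the hydrogen bound for oxygen, H6-N6 has covered 33% of the way to its product bond order at the transition state, and H6-O8 has covered 33% of the way to its product bond order. At the transition state, H6-O8 and H6-N6 are about equally far along. Setting one hydrogen beside the other, at the transition state, B3-H3 is further along than H6-N6. What of the two bonds between the heavy atoms? The optimised structure has a bond order of 1.34 for C2-O8 at the transition state and a bond order of 0.93 for B3-N6. How far has the step come overall? The four forming and breaking bonds have made 40% of their change in bond order on average. The blind forecast that the transition state would be central does not hold: the saddle point is early.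

Two hydrogens are moving between the partners. Does charge move with them? Partner A has given up 0.28 e of charge at the transition state, and partner B has taken up 0.28 e of charge at the transition state.

Geometry and charge give no energy, and the terms for one have to be fixed before any height is quoted: unless something else is named, an energy here is an electronic energy at ωB97M-V/def2-TZVP on geometries from B3LYP-D3(BJ)/def2-SVP in the gas phase, and a barrier is counted from the separated molecules. Reaching this geometry means bending both molecules. What does that bending cost? For partner A the bill is 22.4 kcal/mol of electronic energy to distort partner A into its transition-state shape at B3LYP-D3(BJ)/def2-SVP in the gas phase. For partner B the calculation has 16.7 kcal/mol of electronic energy to distort partner B into its transition-state shape at B3LYP-D3(BJ)/def2-SVP in the gas phase. What do the bent partners offer each other in return? Against those costs stands an electronic interaction energy of -40.2 kcal/mol between the two distorted partners at the transition state at B3LYP-D3(BJ)/def2-SVP in the gas phase. And the step as a whole, from one relaxed side to the other? It comes with a reaction energy of -24.1 kcal/mol in electronic energy between the separate, relaxed molecules of the two sides at ωB97M-V/def2-TZVP//B3LYP-D3(BJ)/def2-SVP in the gas phase.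

One question remains open: how high is the climb itself? In the calculation, on the geometries optimised at B3LYP-D3(BJ)/def2-SVP, the saddle point's and those of the minima on both sides, the barrier in electronic energy above the separated molecules in the gas phase comes to 8.2 kcal/mol at B3LYP/6-31G(d), 3.2 kcal/mol at B3LYP-D3(BJ)/def2-TZVP, 2.4 kcal/mol at M06-2X/def2-TZVP and 4.8 kcal/mol at ωB97M-V/def2-TZVP. The blind forecast of 22.0 kcal/mol for the barrier in electronic energy above the separated molecules at ωB97M-V/def2-TZVP//B3LYP-D3(BJ)/def2-SVP in the gas phase came out 17.2 kcal/mol too high.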